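Two groups sit on the ring of the reactant, `C[n:8]1[n:9][n:7][c:3](-c2ccc(-c3ncco3)o2)[n:4]1`, and both can be read directly off the drawing. A methyl group stands on N8. At C3 the ring carries a furan ring, attached through one of the two furan carbons next to the furan oxygen. The other carbon next to that oxygen holds an oxazole ring, joined through the oxazole carbon that lies between its nitrogen and its oxygen. The ring bearing these groups is five-membered, made up of one carbon and four nitrogen atoms, and going round it one meets C3, N4, N8, N9 and N7 in turn. C3 thus has N4 and N7 as its ring neighbours, and N8 has N4 and N9. The atoms N4, N7 and N9 bear no substituent at all.

The reaction as drawn is `C[n:8]1[n:9][n:7][c:3](-c2ccc(-c3ncco3)o2)[n:4]1>>C[N-:8][N+:4]#[C:3]c1ccc(-c2ncco2)o1.[N:9]#[N:7]`. As drawn, from left to right, this step is a loss of dinitrogen from a 2,5-disubstituted tetrazole to a nitrile imine.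

Two bonds break in this step, C3-N7 and N8-N9, and the drawing shows no bond forming between atoms that were apart in the reactant. N7 and N9, neighbours in the ring, leave it as `[N:9]#[N:7]`, in which N9-N7 is drawn as a triple bond. What remains is the nitrile imine `C[N-:8][N+:4]#[C:3]c1ccc(-c2ncco2)o1`, in which N4 is still bonded to both C3 and N8. C3 now has two neighbours, N4 and the furan carbon, and N8 likewise has two, N4 and the methyl carbon. C3-N4 is drawn as a triple bond, with a formal positive charge on N4 and a formal negative charge on N8. The methyl group stays on N8 and the furan ring stays on C3 on both sides of the arrow, and the oxazole ring keeps its place on the furan. Neither of the two outer rings has a bond among those that break.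

The drawings settle which bonds break and which atoms carry which groups. How much of each bond's change has been made at the saddle point, and how high that point lies, are questions for the calculation.

At B3LYP-D3(BJ)/def2-SVP in the gas phase: electronic energies, counted from the minimum at the reactant end of the path; a bond's progress is the share made of its change in Wiberg bond order between the path's two ends. The barrier comes to 43.6 kcal/mol, the reaction energy to +21.7 kcal/mol. At the saddle point C3-N7 measures 1.81 Å (bond order 0.52) and N8-N9 measures 2.12 Å (bond order 0.35). 67%: so far, on the mean, the two breaking bonds have come at the saddle point; over 328 steps of the class, computed alike, the median is 68%, and the middle eight tenths run from 67% to 71%: this step lies at the lower edge of that span, within a point of its end. Up to a reaction energy of +20.2 kcal/mol, their median, these steps make up the less uphill half, with saddle points at a median of 68%; the other half at 68%: within a point of each other: in this class the two halves do not part; this step is of the more uphill half. Beside two other classes computed alike, from the most downhill on, each with its median reaction energy and the median of how far the bonds have come at its saddle points: 292 steps of the kind a 1,3-dipolar cycloaddition of a nitrile imine to an alkene: -56.1 kcal/mol, 23%; 227 steps of the kind a 1,3-dipolar cycloaddition of an azimine to an alkene: -29.2 kcal/mol, 38%; this step's own class, 328 steps: +20.2 kcal/mol, 68%. Eight of ten or more of the steps of this step's class keep within 3 points of its median; allow for as much on a next step of the class.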